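`FC(F)(F)[C:6]([CH:5]=[CH2:2])=[CH2:3].FC(F)[CH:9]=[O:1]`

C6 of the diene bears a trifluoromethyl group, and C9 of the aldehyde bears a difluoromethyl group, so each partner carries fluorinated carbon on or beside a reacting atom. The step is drawn as `FC(F)(F)[C:6]([CH:5]=[CH2:2])=[CH2:3].FC(F)[CH:9]=[O:1]>>FC(F)[C@@H:9]1[CH2:2][CH:5]=[C:6](C(F)(F)F)[CH2:3][O:1]1`. The step drawn here, read from left to right, is a hetero-Diels-Alder reaction of a diene with a heterodienophile. Two new bonds appear, C2-C9 and C3-O1. C5-C6 rises to a double bond, while C2-C5, C6-C3 and C9-O1 each drop to a single bond. The product is a six-membered ring that holds O1.

From the structures one would expect a carbonyl to be a weak partner for an ordinary diene. The forecaster reasoned that the trifluoromethyl group would widen the gap between the diene's filled frontier orbital and the carbonyl's empty orbital. The difluoromethyl group was expected to make the aldehyde more electrophilic and to compensate in part. The forecaster concluded that the barrier should lie near that of an unactivated aldehyde and somewhat above it. The forecaster assumed that two pi bonds would be traded for a carbon-carbon and a carbon-oxygen sigma bond. A strong carbonyl pi bond should make the reaction less exothermic than an all-carbon one.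

In what follows, energies are given in electronic energy at ωB97M-V/def2-TZVP//B3LYP-D3(BJ)/def2-SVP in the gas phase and a barrier is counted from the separated molecules, unless something else is named. The saddle point has a barrier of 18.4 kcal/mol in electronic energy above the separated molecules at ωB97M-V/def2-TZVP//B3LYP-D3(BJ)/def2-SVP in the gas phase. The blind forecast of 27.0 kcal/mol for the barrier in electronic energy above the separated molecules at ωB97M-V/def2-TZVP//B3LYP-D3(BJ)/def2-SVP in the gas phase was 8.6 kcal/mol too high.

This single saddle point can be quoted in several kinds of energy. With zero-point energy it has a barrier of 20.4 kcal/mol in electronic energy with zero-point energy above the separated molecules at ωB97M-V/def2-TZVP//B3LYP-D3(BJ)/def2-SVP in the gas phase. The enthalpy of activation is the heat content of the transition state minus that of the starting molecules, with vibrational and thermal energy included. For this step the calculation gives a barrier of 19.4 kcal/mol in enthalpy above the separated molecules at ωB97M-V/def2-TZVP//B3LYP-D3(BJ)/def2-SVP in the gas phase. Free energy brings a barrier of 33.7 kcal/mol in free energy (harmonic, 1 atm) above the separated molecules at ωB97M-V/def2-TZVP//B3LYP-D3(BJ)/def2-SVP in the gas phase. Treating the low modes after Grimme gives a barrier of 34.5 kcal/mol in free energy (low modes after Grimme, 1 atm) above the separated molecules at ωB97M-V/def2-TZVP//B3LYP-D3(BJ)/def2-SVP in the gas phase. A change of standard state appears in a barrier of 31.8 kcal/mol in free energy (harmonic, 1 M) above the separated molecules at ωB97M-V/def2-TZVP//B3LYP-D3(BJ)/def2-SVP in the gas phase, and with both changes the saddle point has a barrier of 32.6 kcal/mol in free energy (low modes after Grimme, 1 M) above the separated molecules at ωB97M-V/def2-TZVP//B3LYP-D3(BJ)/def2-SVP in the gas phase.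

The complex of the two partners offers a second zero for the count. From that complex the saddle point has a barrier of 21.3 kcal/mol in electronic energy above the complex of the two partners at ωB97M-V/def2-TZVP//B3LYP-D3(BJ)/def2-SVP in the gas phase. The same zero carries a barrier of 21.1 kcal/mol in enthalpy above the complex of the two partners at ωB97M-V/def2-TZVP//B3LYP-D3(BJ)/def2-SVP in the gas phase. It also carries a barrier of 26.2 kcal/mol in free energy (harmonic, 1 atm) above the complex of the two partners at ωB97M-V/def2-TZVP//B3LYP-D3(BJ)/def2-SVP in the gas phase. With the low modes after Grimme the entry is a barrier of 24.9 kcal/mol in free energy (low modes after Grimme, 1 M) above the complex of the two partners at ωB97M-V/def2-TZVP//B3LYP-D3(BJ)/def2-SVP in the gas phase. Counted from the complex of the two partners the barrier in electronic energy at B3LYP-D3(BJ)/def2-SVP in the gas phase is 5.2 kcal/mol higher than counted from the separated molecules. Keep basis-set superposition in mind: with a double-zeta basis, partners that sit close use each other's basis functions, so the complex and the saddle point both come out a few kcal/mol too low relative to the separated molecules.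

Now the end of the path. The step has a reaction energy that comes to -35.8 kcal/mol in electronic energy between the separate, relaxed molecules of the two sides at ωB97M-V/def2-TZVP//B3LYP-D3(BJ)/def2-SVP in the gas phase. The blind forecast of -22.0 kcal/mol for the reaction energy in electronic energy between the separate, relaxed molecules of the two sides at ωB97M-V/def2-TZVP//B3LYP-D3(BJ)/def2-SVP in the gas phase was 13.8 kcal/mol too high. The path has a reaction energy that comes to -31.3 kcal/mol in electronic energy between the minima at the two ends of the path at ωB97M-V/def2-TZVP//B3LYP-D3(BJ)/def2-SVP in the gas phase. The calculation also yields a reaction energy that comes to -29.9 kcal/mol in electronic energy between the minima at the two ends of the path at B3LYP-D3(BJ)/def2-SVP in the gas phase.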